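`c1c(CNCCO)c(cc2oc(-c3cc[cH:9][c:3]([c:5]3[CH3:7])-[c:2]3[c:1](ccc[cH:10]3)[F:4])nc12)OCC#N`

Start with what flanks the moving bond, C3-C2, in this molecule: `c1c(CNCCO)c(cc2oc(-c3cc[cH:9][c:3]([c:5]3[CH3:7])-[c:2]3[c:1](ccc[cH:10]3)[F:4])nc12)OCC#N`. Of the four atoms beside the axis, C9 bears a hydrogen, C5 bears a methyl group, C10 bears a hydrogen and C1 bears a fluorine. The step is a rotation about the bond that joins two aromatic rings, through the plane. The benzoxazole sits on the ring carbon beside C5, and it carries the ether arm with its nitrile and the amino alcohol arm. The origin of both geometries and energies is OrbMol v2, which is a neural network potential. In the flat form C5 lines up with C10, and C9 with C1. A second flat form, C5 beside C1, was left out.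

The forecaster reasoned that the benzoxazole and both arms were too remote to touch this bond directly. The rings were expected to start strongly twisted, with the methyl and the fluorine keeping clear of each other and of the hydrogens, while some conjugation held them short of a full right angle. The forecaster judged this passage the easier one, since the methyl met a hydrogen and the fluorine met the other hydrogen, and the methyl avoided the fluorine altogether. Most of the strain was assigned to the methyl against H10, with the fluorine against H9 adding a smaller penalty, partly softened by weak electrostatic attraction. The ring neighbour bearing the benzoxazole was thought to stop the methyl leaning away freely, which pushed the estimate up a little, while bond-angle splaying and ring bending were expected to relieve part of the load. Adding a fluorine cost to a typical barrier for a lone methyl, plus that small increment, gave the forecaster a single figure.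

Now the calculation, taken shape first. The potential stands in for ωB97M-V with def2-TZVPD. Before the turn the angle between the two ring planes is about 65°, at the saddle point 6°, after the turn about 85°. For the twist at the start the guess came to 63°, about 2° too narrow. Next come the contacts on the opposite edges of the rings. Where C5 passes C10, H7···H10 closes to 1.86 Å in the transition structure. Where C9 passes C1, H9···F4 closes to 1.92 Å at the saddle. The torsion angle C5-C3-C2-C1 is 172° at the saddle. The bond itself and the angle at C2 complete the geometry. Before the turn C3-C2 is 1.49 Å, at the transition state 1.51 Å, after the turn 1.49 Å. The angle C3-C2-C1 passes from 121° through 124° in the transition state to 121°. Last comes the energy. The scale is gas-phase electronic energy, from the first minimum. The turn costs a 14.7 kcal/mol barrier. The barrier rests on a single initial conformer. For the barrier the forecast came to 8.8 kcal/mol, 5.9 kcal/mol too low. End minus start is 0.3 kcal/mol, too little to call one the lower.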